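The one bond that has to be made in `CC/[CH:1]=[CH:5]/C(=[OH+])[C:2](Cl)=[CH2:9]>>CC[C@H:1]1[CH2:9][C+:2](Cl)C(O)=[CH:5]1` is C9-C1, which joins the methylene end C9 to C1, the alkene carbon that carries the ethyl group. C9-C2 drops to a single bond. C5-C1 drops to a single bond in the same step. The carbon between C5 and C2 bears a protonated carbonyl group on the left; on the right it bears a hydroxyl group and is doubly bonded to C5. The formal positive charge stands on oxygen in the reactant and on C2, which keeps its chlorine, in the product. The product as drawn contains a five-membered ring. As drawn, from left to right, this step is a Nazarov cyclisation.

How high is the barrier of this step? The same saddle point can be quoted in several kinds of energy and at several levels, so which number is meant, and how far apart do the numbers lie? Any answer needs a convention. Unless something else is named, an energy here is an electronic energy at ωB97M-V/def2-TZVP on geometries from B3LYP-D3(BJ)/def2-SVP in the gas phase, and a barrier is counted from the reactant at its lowest located minimum. The closure of the ring meets a 21.0 kcal/mol barrier in electronic energy above the reactant at its lowest located minimum at ωB97M-V/def2-TZVP//B3LYP-D3(BJ)/def2-SVP in the gas phase.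

This bare electronic energy is the bottom rung of a ladder of kinds of energy. The next rung carries a 20.5 kcal/mol barrier in electronic energy with zero-point energy above the reactant at its lowest located minimum at ωB97M-V/def2-TZVP//B3LYP-D3(BJ)/def2-SVP in the gas phase. Enthalpy comes after it, with a 20.0 kcal/mol barrier in enthalpy above the reactant at its lowest located minimum at ωB97M-V/def2-TZVP//B3LYP-D3(BJ)/def2-SVP in the gas phase. Harmonic free energy then gives a 21.5 kcal/mol barrier in free energy (harmonic, 1 atm) above the reactant at its lowest located minimum at ωB97M-V/def2-TZVP//B3LYP-D3(BJ)/def2-SVP in the gas phase. The treatment of low modes after Grimme places the entropy of each vibration between that of a harmonic oscillator and that of a free rotor, the softer the vibration the closer to the rotor, while zero-point energy and enthalpy stay harmonic. Free energy treated in this way gives a 21.1 kcal/mol barrier in free energy (low modes after Grimme, 1 atm) above the reactant at its lowest located minimum at ωB97M-V/def2-TZVP//B3LYP-D3(BJ)/def2-SVP in the gas phase. The standard state is the last term on the ladder. The harmonic treatment then has a 21.5 kcal/mol barrier in free energy (harmonic, 1 M) above the reactant at its lowest located minimum at ωB97M-V/def2-TZVP//B3LYP-D3(BJ)/def2-SVP in the gas phase. The low-mode treatment has a 21.1 kcal/mol barrier in free energy (low modes after Grimme, 1 M) above the reactant at its lowest located minimum at ωB97M-V/def2-TZVP//B3LYP-D3(BJ)/def2-SVP in the gas phase. Going from electronic energy to free energy (low modes after Grimme, 1 M) at B3LYP-D3(BJ)/def2-SVP in the gas phase moves the barrier, counted from the reactant at its lowest located minimum, by 0.1 kcal/mol, which counts as about the same.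

The kind of energy now stays fixed, and the structures stay as they are, while the method changes. Keeping the structures of the saddle point and of the minima on both sides as B3LYP-D3(BJ)/def2-SVP gave them, the barrier in electronic energy above the reactant at its lowest located minimum in the gas phase is 22.4 kcal/mol at B3LYP-D3(BJ)/def2-SVP, 20.5 kcal/mol at PBE0-D3(BJ)/def2-SVP, 21.2 kcal/mol at ωB97X-D/def2-TZVP and 21.0 kcal/mol at ωB97M-V/def2-TZVP. Each shift below is counted against the level that produced the geometries. Going from B3LYP-D3(BJ)/def2-SVP to PBE0-D3(BJ)/def2-SVP//B3LYP-D3(BJ)/def2-SVP, in electronic energy in the gas phase, lowers the barrier, counted from the reactant at its lowest located minimum, by 1.9 kcal/mol. Likewise, going from B3LYP-D3(BJ)/def2-SVP to ωB97X-D/def2-TZVP//B3LYP-D3(BJ)/def2-SVP, in electronic energy in the gas phase, lowers the barrier, counted from the reactant at its lowest located minimum, by 1.2 kcal/mol.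

Beyond the saddle point lies the product with its closed ring. The step shows a reaction energy of -8.5 kcal/mol in electronic energy between the minima at the two ends of the path at B3LYP-D3(BJ)/def2-SVP in the gas phase. It ends with a reaction energy of -10.0 kcal/mol in electronic energy between the minima at the two ends of the path at ωB97M-V/def2-TZVP//B3LYP-D3(BJ)/def2-SVP in the gas phase.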